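The question is how high the barrier of the step `NC(c1c(ccc(OCC2C[C@H:1](ON=2)[c:6]2ccc(Cl)c(Cl)c2)c1F)F)=O.C1(c2c(cccc2)C([N:4]1[O:7])=O)=O>>O(CC1C[C:1](ON=1)[c:6]1cc(Cl)c(Cl)cc1)c1ccc(F)c(C(=O)N)c1F.[N:4]1([OH:7])C(=O)c2c(C1=O)cccc2` stands, and how long C1-H1 and H1-O7 are at the transition state.

At first sight the forecaster judged the oxygen-centred radical electrophilic and the C1-H1 bond weak. The forecaster had the drawings, the bonds that change, the method and what was asked, but no number. It reasoned that the developing radical would spread into the aryl ring. It also reasoned that lone-pair donation from the adjacent ring oxygen would help. The aryl group would have to rotate to overlap fully with the breaking bond. The forecaster thought the two chlorines would slightly reduce the hydridic character of H1, and that this would weaken the polar help for an electrophilic radical. It argued that the oxygen on the oxime nitrogen would make the lone-pair donation less generous. The forecaster concluded that C1-H1 should be somewhat weaker than the oxygen-hydrogen bond of the product. That should make the step mildly exothermic. The forecaster reasoned that the hydrogen would have to move between two heavy atoms with considerable reorganisation. It assumed that contacts between the two partners would partly survive at the transition state. It pictured that transition state as nearly central and slightly early. A balanced structure should have the carbon distance a little longer than the oxygen distance.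

The drawing shows a hydrogen atom transfer to the phthalimide N-oxyl radical.

C1 sits in a five-membered ring between the ring oxygen and a ring methylene, and it carries H1 and C6 of the dichlorophenyl ring. O7 stands on N4, the nitrogen flanked by two carbonyl groups.

Barriers are counted from the two partners' complex, as gas-phase electronic energy. Both geometries and energies were obtained with the neural network potential OrbMol v2. The potential was trained to match ωB97M-V with def2-TZVPD. Every electronic energy holds a correction from a small network taught on like steps at the potential's target DFT level.

The calculation gives a barrier of 16.8 kcal/mol. The blind guess of 11.0 kcal/mol for the barrier proved 5.8 kcal/mol too low. The step as a whole comes with a -6.4 kcal/mol reaction energy between the minima at either end, the products lying together as one complex. The start is one located arrangement of the partners, in one conformer, which need not be the lowest.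

The bonds come next. On the aryl side of the reacting carbon the structures show C1-C6 of length 1.50 Å at the reactant end, C1-C6 measuring 1.48 Å at the saddle and C1-C6 measuring 1.40 Å at the path's end. Within the oxyl the optimised geometries have an N4-O7 distance of 1.25 Å at the path's start, N4-O7 measuring 1.32 Å in the transition state and N4-O7 measuring 1.36 Å at the end of the path.

C1-H1 breaks and H1-O7 forms in the same step. On the carbon side of the transfer the computed values are C1-H1 measuring 1.10 Å at the path's start and C1-H1 measuring 1.28 Å in the transition structure. The guess of 1.29 Å for C1-H1 came out 0.01 Å too long. On the oxygen side the calculation gives H1-O7 measuring 0.97 Å in the path's last minimum and H1-O7 measuring 1.29 Å in the transition structure. The guess of 1.23 Å for H1-O7 lay 0.06 Å too short. The electronic energies include no zero-point energy, while a hydrogen moves in this step. A hydrogen bond that is not drawn joins the former H1 to an oxygen (one bond from C1) at the end. Not drawn is a hydrogen bond at the transition state and at the end, from a hydrogen on nitrogen that stays on its atom to a carbonyl oxygen (two bonds from N4).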